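Start with what sits on the reacting atoms in `C[C:7](=O)[O:9]/[C:1](C)=[CH:5]\[C:6](c1cccc(F)c1)=[O:4]>>C[C:7](=O)[O:4]/[C:6](c1cccc(F)c1)=[CH:5]\[C:1](C)=[O:9]`. On the left, in `C[C:7](=O)[O:9]/[C:1](C)=[CH:5]\[C:6](=[O:4])c1cccc(F)c1`, C7 is the carbonyl carbon of an acetyl group: it carries a methyl group and a carbonyl oxygen, and its third bond goes to O9. O9 is the ester oxygen, and its other bond goes to C1. C1 carries a methyl group of its own and is doubly bonded to C5, which bears one hydrogen. C5 is joined to C6, a ketone carbon doubly bonded to O4. C6 also carries a fluorophenyl group, with the fluorine meta to the point of attachment. As drawn, O9 and C6 lie on the same side of the C5-C1 double bond.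

As drawn, from left to right, this step is a 1,5-shift of an acyl group between the two oxygens of an enol ester of a 1,3-dicarbonyl compound.

On the right, in `C[C:1](=[O:9])/[CH:5]=[C:6](\[O:4][C:7](C)=O)c1cccc(F)c1`, the same atoms stand in a new arrangement, and the product is an isomer of the reactant. The acetyl group has moved across from one oxygen to the other: O4-C7 forms and O9-C7 breaks, so one bond is made and one is lost, both at C7. C7 itself keeps its methyl group and its carbonyl oxygen, and it exchanges one partner, O9 for O4. The four bonds of the chain between the two oxygens change their order as well. C6-C5 rises to a double bond and O4-C6 drops to a single bond, so C6 is now an enol carbon bearing the fluorophenyl group and the ester oxygen O4. C1-O9 rises to a double bond and C5-C1 drops to a single bond, so C1 is now a ketone carbon bearing its methyl group. The methyl group on C1, the hydrogen on C5 and the fluorophenyl group on C6 keep their places throughout. In the reactant the ester oxygen stands on the carbon with the methyl group and the ketone on the carbon with the fluorophenyl group, and in the product these two roles are exchanged.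

At B3LYP-D3(BJ)/def2-SVP in the gas phase: electronic energies, counted from the minimum at the reactant end of the path; a bond's progress is the share made of its change in Wiberg bond order between the path's two ends. The step has a barrier of 12.0 kcal/mol and a reaction energy of +0.3 kcal/mol. The saddle point in numbers: O4-C7 1.74 Å (bond order 0.47) and O9-C7 1.75 Å (bond order 0.47). 51%: so far, on the mean, the two forming and breaking bonds have come at the saddle point; over 73 steps of the class, computed alike, the median is 50%, and the middle eight tenths run from 49% to 51%: this step lies at the upper edge of that span, within a point of its end. Up to a reaction energy of +0.3 kcal/mol, their median, these steps make up the half with the lower reaction energies, with saddle points at a median of 50%; the other half at 51%: within a point of each other: in this class the two halves do not part; this step is of the half with the lower reaction energies. Its class beside two others computed alike, in the order of their median reaction energies; each gives that median and the median of how far the bonds have come at the saddle points: 78 steps of the kind a Diels-Alder reaction with an alkyne as the dienophile: -54.9 kcal/mol, 29%; 657 steps of the kind a 1,3-dipolar cycloaddition of a diazo compound to an alkene: -23.3 kcal/mol, 34%; this step's own class, 73 steps: +0.3 kcal/mol, 50%. Within one point of the median of this step's class: there lie eight of ten or more of its steps, and so much a next step of the class has to allow for. At the more reliable ωB97M-V/def2-TZVP the median reaction energy for the 1,3-dipolar cycloaddition of a diazo compound to an alkene would be about -31 kcal/mol in place of -23.3 kcal/mol.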